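Look at the left side of `CCC(=O)[C:2]1=[CH:9][C:3](=O)[C:8](=[O:5])[O:7]1>>CCC(=O)[C:2]([CH:9]=[C:3]=O)=[O:7].[C-:8]#[O+:5]`. It is a five-membered ring of C2, C9, C3, C8 and O7. C2 carries the propanoyl group and is joined to the ring oxygen O7 and, by a double bond, to C9, which bears a hydrogen. C3 is a ring ketone carbon. C8 carries the exocyclic oxygen O5 and stands between C3 and O7. On the right side, C8 and O5 stand apart as carbon monoxide, and the open chain keeps C2, C9 and C3. As drawn, from left to right, this step is a loss of carbon monoxide from a furan-2,3-dione to an alpha-oxoketene.

What do the drawings demand of the bonds? Two bonds must break, O7-C8 and C8-C3. O7-C2 rises to a double bond, C3-C9 rises to a double bond, and C9-C2 drops to a single bond. C8-O5 is drawn as a triple bond on the right side.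

What has to be known before any number is trusted? The level at which the structures were found. The saddle point and the minima on both sides were optimised at B3LYP-D3(BJ)/def2-SVP, and every other level here is a single point on those geometries. From here on, energies are given in electronic energy at B3LYP-D3(BJ)/def2-SVP in the gas phase, unless something else is named, and a barrier is counted from the reactant at its lowest located minimum.

How high is the saddle point at the level that located it? The optimised structures give a barrier of 24.4 kcal/mol in electronic energy above the reactant at its lowest located minimum at B3LYP-D3(BJ)/def2-SVP in the gas phase. And how do the two sides stand against each other? Between them lies a reaction energy in electronic energy between the separate, relaxed molecules of the two sides at B3LYP-D3(BJ)/def2-SVP in the gas phase that comes to 13.8 kcal/mol.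

How far does the number differ at other levels? A single point on these geometries returns a barrier of 23.4 kcal/mol in electronic energy above the reactant at its lowest located minimum at B3LYP/6-31G(d)//B3LYP-D3(BJ)/def2-SVP in the gas phase. For the two sides it has a reaction energy in electronic energy between the separate, relaxed molecules of the two sides at B3LYP/6-31G(d)//B3LYP-D3(BJ)/def2-SVP in the gas phase that comes to 11.2 kcal/mol.

What, then, belongs to M06-2X/6-31G(d)? Its single point yields a barrier of 27.4 kcal/mol in electronic energy above the reactant at its lowest located minimum at M06-2X/6-31G(d)//B3LYP-D3(BJ)/def2-SVP in the gas phase. The two sides stand at a reaction energy in electronic energy between the separate, relaxed molecules of the two sides at M06-2X/6-31G(d)//B3LYP-D3(BJ)/def2-SVP in the gas phase that comes to 13.4 kcal/mol. Set against B3LYP-D3(BJ)/def2-SVP, M06-2X/6-31G(d)//B3LYP-D3(BJ)/def2-SVP raises the barrier, counted from the reactant at its lowest located minimum, by 3.0 kcal/mol, both in electronic energy in the gas phase.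

Two levels remain, and the same three things must be asked of each: the barrier, the reaction energy and the shift. Here the calculation has a barrier of 30.2 kcal/mol in electronic energy above the reactant at its lowest located minimum at PBE0-D3(BJ)/def2-SVP//B3LYP-D3(BJ)/def2-SVP in the gas phase. The two sides stand at a reaction energy in electronic energy between the separate, relaxed molecules of the two sides at PBE0-D3(BJ)/def2-SVP//B3LYP-D3(BJ)/def2-SVP in the gas phase that comes to 21.6 kcal/mol. Set against B3LYP-D3(BJ)/def2-SVP, PBE0-D3(BJ)/def2-SVP//B3LYP-D3(BJ)/def2-SVP raises the barrier, counted from the reactant at its lowest located minimum, by 5.8 kcal/mol, both in electronic energy in the gas phase.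

The remaining single point returns a barrier of 29.6 kcal/mol in electronic energy above the reactant at its lowest located minimum at ωB97X-D/def2-SVP//B3LYP-D3(BJ)/def2-SVP in the gas phase. For the two sides there is a reaction energy in electronic energy between the separate, relaxed molecules of the two sides at ωB97X-D/def2-SVP//B3LYP-D3(BJ)/def2-SVP in the gas phase that comes to 15.8 kcal/mol. Set against B3LYP-D3(BJ)/def2-SVP, ωB97X-D/def2-SVP//B3LYP-D3(BJ)/def2-SVP raises the barrier, counted from the reactant at its lowest located minimum, by 5.2 kcal/mol, both in electronic energy in the gas phase.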